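A: Start with the structures as drawn: `N/[CH:1]=[CH:5]/[C:3](=O)[CH3:7]>>N[C@H:1]([CH:5]=[C:3]=O)[CH3:7]`. On the left, C3 carries the carbonyl oxygen and the methyl carbon C7, C1 carries the amino group, and C5 between them carries a hydrogen and no other group.

B: And on the right?

A: C7 is bonded to C1, which now has four different groups on it: the amino group, the methyl group, a hydrogen and C5. C3 has lost its methyl group and is doubly bonded to both C5 and the oxygen.

B: So the methyl group changes partner, from C3 to C1?

A: Yes. The C7-C1 bond forms and the C7-C3 bond breaks in the same step. C3-C5 gains double-bond character, and C5-C1 drops to a single bond. At the saddle point the reacting atoms form a ring of four atoms.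

B: Where were the structures found?

A: The saddle point and the minima on both sides were optimised at B3LYP-D3(BJ)/def2-SVP. Every other level here is a single point on those geometries.

B: Then two questions stay open. How high is the saddle point, and how far does that number differ from level to level?

A: The level is B3LYP-D3(BJ)/def2-SVP in the gas phase and the energies are given in electronic energy, unless something else is named; a barrier is counted from the minimum at the reactant end of the path. For this step the calculation gives a barrier of 72.2 kcal/mol in electronic energy above the minimum at the reactant end of the path at B3LYP-D3(BJ)/def2-SVP in the gas phase. Beside it stands a 17.1 kcal/mol reaction energy in electronic energy between the minima at the two ends of the path at B3LYP-D3(BJ)/def2-SVP in the gas phase.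

B: Take the dispersion term away. What does B3LYP/def2-SVP give?

A: That single point yields a barrier of 73.1 kcal/mol in electronic energy above the minimum at the reactant end of the path at B3LYP/def2-SVP//B3LYP-D3(BJ)/def2-SVP in the gas phase. The two ends of the step are separated by a 17.5 kcal/mol reaction energy in electronic energy between the minima at the two ends of the path at B3LYP/def2-SVP//B3LYP-D3(BJ)/def2-SVP in the gas phase. At B3LYP-D3(BJ)/def2-SVP, in electronic energy, the D3(BJ) dispersion term moves the barrier, counted from the minimum at the reactant end of the path, by 0.9 kcal/mol, which counts as about the same.

B: Now another functional and another basis set: what comes from M06-2X/def2-TZVP?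

A: The single point there comes to a barrier of 75.0 kcal/mol in electronic energy above the minimum at the reactant end of the path at M06-2X/def2-TZVP//B3LYP-D3(BJ)/def2-SVP in the gas phase. For the overall step it has a 13.7 kcal/mol reaction energy in electronic energy between the minima at the two ends of the path at M06-2X/def2-TZVP//B3LYP-D3(BJ)/def2-SVP in the gas phase. In electronic energy in the gas phase, the change from B3LYP-D3(BJ)/def2-SVP to M06-2X/def2-TZVP//B3LYP-D3(BJ)/def2-SVP raises the barrier, counted from the minimum at the reactant end of the path, by 2.8 kcal/mol.

B: And the last one, ωB97M-V/def2-TZVP?

A: This single point brings a barrier of 74.0 kcal/mol in electronic energy above the minimum at the reactant end of the path at ωB97M-V/def2-TZVP//B3LYP-D3(BJ)/def2-SVP in the gas phase. For the overall step it has a 13.6 kcal/mol reaction energy in electronic energy between the minima at the two ends of the path at ωB97M-V/def2-TZVP//B3LYP-D3(BJ)/def2-SVP in the gas phase. In electronic energy in the gas phase, the change from B3LYP-D3(BJ)/def2-SVP to ωB97M-V/def2-TZVP//B3LYP-D3(BJ)/def2-SVP raises the barrier, counted from the minimum at the reactant end of the path, by 1.8 kcal/mol.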